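Look at the labels in `C/[N+:1]([CH2-:5])=[CH:7]/[C:9](C)=O.C[Se][CH:8]=[CH2:6]>>C[Se][C@H:8]1[C@@H:7]([C:9](C)=O)[N:1](C)[CH2:5][CH2:6]1`: C7-C8 has to be made, C5-C6 has to be made, and the C8-C6 and N1-C7 double bonds drop to single bonds. Does anything have to break outright? Nothing does: each partner stays whole, and both end up in one molecule.

Now take the partners one at a time. What do you see in the nitrogen compound? N1 carries a methyl group, a formal plus charge and two labelled carbons: C5, a methylene end with a formal minus charge, and C7, joined to N1 by a double bond. C7 holds one hydrogen and the acetyl group, whose carbonyl carbon is C9. And the other partner? It is a vinyl selenide: C8 bears the methylselenyl group and one hydrogen, and C6 is the terminal methylene of the double bond.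

Which end meets which? You read it off the product: C7 joins C8, and C5 joins C6. So the carbon with the acetyl group ends up bonded to the carbon with selenium, and the two methylene carbons end up bonded to each other.

What do you get? Follow the ring round in the product: N1, C5, C6, C8, C7 and back to N1, five atoms, four carbons and one nitrogen. N1 keeps its methyl group, and in the product neither N1 nor C5 carries a formal charge. C7 and C8 are stereocentres, with the acetyl group on C7 and the methylselenyl group on C8, neighbours in the ring.

All of this belongs to one step, through one transition state, and the saddle point in question is exo, with the acetyl carbonyl group s-cis to the N1-C7 double bond. How high is that saddle point?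

Energies are electronic, at B3LYP-D3(BJ)/def2-SVP; the barrier is counted from the complex of the two partners; each number in a solvent rests on single points at the gas-phase geometries and is set against the gas phase; 0.5 kcal/mol or less counts as about the same. The calculation gives this saddle point a barrier of 8.0 kcal/mol in the gas phase. The conductor-like model raises the barrier by 1.1 kcal/mol in acetonitrile and raises it by 0.6 kcal/mol in toluene. SMD raises the barrier by 1.2 kcal/mol in acetonitrile and raises it by 0.6 kcal/mol in toluene. The conductor-like model and SMD lie within 0.5 kcal/mol of each other in the barrier, for each solvent. Charges are IAO charges. The labelled atoms are N1, C5, C7 and C9 of the nitrogen compound and C6 and C8 of the vinyl selenide; at them C7-C8 and C5-C6 form and C8-C6 and N1-C7 drop to single bonds. Signs aside, the labelled atoms bear 0.13 e less charge at the transition state than at the reactant end of the path. In every 100 steps computed alike whose labelled atoms bear over 0.10 e less charge, signs aside, at the transition state, acetonitrile in the conductor-like model lowers the barrier in 31, raises it in 32 and leaves it about the same in 37: this step belongs to the 32 with the higher barrier; in SMD acetonitrile raises this step's barrier.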